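`CC(C)/[CH:5]=[S+:6]/[O-:2].[CH:8]#[CH:9]>>CC(C)[C@H:5]1[S:6][O:2][CH:9]=[CH:8]1`

`Clc1ccc(/[CH:5]=[S+:6]/[O-:2])cc1.[CH:8]#[CH:9]>>Clc1ccc([C@@H:5]2[S:6][O:2][CH:9]=[CH:8]2)cc1`

One class holds both reactions shown: taken from left to right as drawn, either one is a 1,3-dipolar cycloaddition of a sulfine (a thiocarbonyl oxide) to an alkyne.

One group separates the two reactions: the isopropyl member carries an isopropyl group on C5, and the 4-chlorophenyl member carries a 4-chlorophenyl group on that same atom. The left-hand side of each holds two molecules. One is the sulfine, in which C5 bears one hydrogen and the group and is doubly bonded to S6, while S6 carries O2; S6 has a formal positive charge and O2 a formal negative charge. The other is ethyne, with a triple bond between C8 and C9. The right-hand side of each holds one uncharged molecule with a ring of five atoms, running C5, S6, O2, C9, C8. This ring has two bonds that the left-hand side lacks: C5-C8 forms and O2-C9 forms. C5-S6 drops to a single bond, and C8-C9 drops to a double bond. No pair of bonded atoms comes apart. On both sides the changed group stands directly on C5, an atom whose bonds change. The isopropyl group is joined there through the carbon that bears its two methyl groups. The 4-chlorophenyl group is joined there through one ring carbon, with the chlorine at the ring position opposite that carbon.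

The four reaction energies are electronic energies, computed for the gas phase; at neither level is a structure relaxed again: reactants and products stand as optimised at B3LYP-D3(BJ)/def2-SVP; two reaction energies within 1.0 kcal/mol of each other are too close to call; otherwise the more negative one is named as the lower; one definition serves both members: right-hand side less left-hand side, taken between the separate, relaxed molecules of the two sides.

The reaction energies at B3LYP-D3(BJ)/def2-SVP are -67.5 kcal/mol (the isopropyl member) and -63.2 kcal/mol (the 4-chlorophenyl member); the isopropyl member's reaction energy is the lower of the two, by 4.3 kcal/mol.

The isopropyl member's reaction energy at ωB97M-V/def2-TZVP amounts to -53.8 kcal/mol, the 4-chlorophenyl member's to -53.0 kcal/mol: a difference of 0.8 kcal/mol, too close to call.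

The 4-chlorophenyl member's reaction energy less the isopropyl member's equals the energy of an exchange on paper, in which the 4-chlorophenyl member's reaction runs forwards and the isopropyl member's backwards.

On going from B3LYP-D3(BJ)/def2-SVP to ωB97M-V/def2-TZVP the reaction energy of the isopropyl member shifts by +13.7 kcal/mol, the one of the 4-chlorophenyl member by +10.2 kcal/mol; the difference between the two changes by 3.5 kcal/mol, from +4.3 kcal/mol to +0.8 kcal/mol.

For this class the count runs over 566 pairs, which draw on 461 reactions: a pair's difference changes by a median of 0.6 kcal/mol, against 11.6 kcal/mol for a reaction energy alone, both as sizes; in eight pairs out of ten the change is 1.8 kcal/mol or less; a lower member can be named at B3LYP-D3(BJ)/def2-SVP in 435 pairs: at ωB97M-V/def2-TZVP the same member is lower in 374, the other in none, and the call is too close in 61; that count includes this pair.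

On a further pair from this class, carry the difference at B3LYP-D3(BJ)/def2-SVP over unchanged; eight times out of ten the difference at ωB97M-V/def2-TZVP lies within 1.8 kcal/mol of that; in 374 of the 435 ranked pairs the lower member stays the same; the 0.6 kcal/mol of a difference compares with 11.6 kcal/mol for a reaction energy on its own: at least double; agreement between the two settings is counted; the accuracy of either level is a separate matter.

This pair: a change of 3.5 kcal/mol in the difference, outside the 1.8 kcal/mol that covers eight pairs in ten; the ranking that can be given at B3LYP-D3(BJ)/def2-SVP, with the isopropyl member lower, is too close to call at ωB97M-V/def2-TZVP.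

How often such an estimate holds was counted on some computed cases of the class; for further cases it may hold less often.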